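Which atoms of these two molecules end up bonded to each other, and what does each atom carry with it?

Start with the groups at the reacting atoms in the step as drawn: `Fc1cccc([C:5]#[N+:7][S-:6])c1.C[C:4]#[C:8]Br>>C[c:4]1[c:5](-c2cccc(F)c2)[n:7][s:6][c:8]1Br`. The step drawn here, read from left to right, is a 1,3-dipolar cycloaddition of a nitrile sulfide to an alkyne. The nitrile sulfide is `Fc1cccc([C:5]#[N+:7][S-:6])c1`. Its C5 carries a phenyl ring with a fluorine meta to C5, and a triple bond joins C5 to N7. N7 bears a formal positive charge and is bonded to S6, which bears a formal negative charge and ends the chain. The alkyne is `C[C:4]#[C:8]Br`. A triple bond joins C4 and C8, C4 carries a methyl group, and C8 carries a bromine. The product, `C[c:4]1[c:5](-c2cccc(F)c2)[n:7][s:6][c:8]1Br`, is a neutral five-membered ring made of C4, C5, N7, S6 and C8. Two bonds are new on this side. C5-C4 forms and joins the carbon with the methyl group to the carbon with the fluorophenyl ring. S6-C8 forms and joins the carbon with the bromine to the sulfur. No bond is gone outright. C5-N7 and C4-C8, each drawn triple on the left, are ring bonds on the right.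

Both levels are run on one set of geometries, from B3LYP-D3(BJ)/def2-SVP; all energies are electronic energies in the gas phase; by reaction energy is meant the difference between the separate, relaxed molecules of the two sides. For this step the calculation gives a reaction energy of -80.3 kcal/mol at B3LYP-D3(BJ)/def2-SVP and of -88.2 kcal/mol at ωB97M-V/def2-TZVP: a shift of -7.9 kcal/mol. Over 396 counted steps of this class, the shift has a median of -6.5 kcal/mol, eight of ten from -8.3 kcal/mol to -4.7 kcal/mol; among those counted, this step lies inside that span. As to a further step of the class, the estimate of the reaction energy at ωB97M-V/def2-TZVP is the value at B3LYP-D3(BJ)/def2-SVP less 6.5 kcal/mol, allowing 1.8 kcal/mol (how far the span above reaches from its median); the margin tells how well the one level can stand in for the other in this class, not how accurate either is. On this step: -80.3 kcal/mol less 6.5 kcal/mol gives -86.8 kcal/mol; the calculation at ωB97M-V/def2-TZVP has -88.2 kcal/mol; 1.4 kcal/mol apart, inside the margin.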